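`COC[N:7]=[N+:4]=[N-:9].CC(=O)[C:6](C)=[CH2:1]`

Five atoms make up the ring where the bonds change: N7, N4 and N9 of one molecule, C1 and C6 of the other. The reaction as drawn: `COC[N:7]=[N+:4]=[N-:9].CC(=O)[C:6](C)=[CH2:1]>>COC[N:7]1[N:4]=[N:9][CH2:1][C@:6]1(C)C(C)=O`.

One molecule is an azide. N7 carries a methoxymethyl group, N4 is the central nitrogen with a formal positive charge, and N9 is the terminal nitrogen with a formal negative charge. The other molecule is a ketone with an alkene on its carbonyl carbon. C6 is the alkene carbon that carries a methyl group and the acetyl group, and C1 is the bare methylene end. The transition state is s-trans: the oxygen of the acetyl group lies on the side of its bond to C6 away from the double bond C6-C1.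

Two bonds form: N7-C6 joins the substituted nitrogen to the substituted carbon, and N9-C1 joins the terminal nitrogen to the methylene end. N7-N4 drops to a single bond, and C6-C1 drops to a single bond.

The product has a new five-membered ring of three nitrogens and two carbons, with no formal charges. C6 is now a stereocentre, bonded to N7.

This reaction's class has a card (a summary in numbers, counted over reactions of one class), which rests on 31 reactions of our own computing; each is, as drawn, a 1,3-dipolar cycloaddition of an azide to an alkene; all of them pair an azide with 1,1-dicyanoethene or a 1,1-disubstituted alkene; where a reaction has more than one path, the card counts the one that bonds the substituted carbon of the alkene to the substituted nitrogen of the azide. A barrier counts from the separated molecules; all energies are electronic, at ωB97M-V/def2-TZVP//B3LYP-D3(BJ)/def2-SVP in the gas phase. Half of the card's barriers lie under 17.8 kcal/mol, half over it; the middle eight tenths reach from 16.0 kcal/mol to 20.4 kcal/mol. The card's test on itself: each member is left out in turn and given the median of the others; the mean absolute error is 1.3 kcal/mol, and 77% of the estimates lie within two kcal/mol. Estimated from the other members alone, this reaction's barrier is 17.7 kcal/mol. For this reaction the calculation gives a barrier of 18.1 kcal/mol. This reaction's barrier falls inside the span of eight of ten of the card's barriers. At 0.4 kcal/mol too low, the estimate's miss is smaller than the card's mean error of 1.3 kcal/mol. At the saddle point, in eight of ten of the card's reactions N7-C6 measures between 2.17 Å and 2.32 Å; the card's estimate is 2.21 Å, the calculated length 2.17 Å; in eight of ten of the card's reactions N9-C1 measures between 1.88 Å and 2.10 Å; the card's estimate is 2.02 Å, the calculated length 2.05 Å. Of the two forming bonds, estimate and calculation have the same one as the longer: N7-C6.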